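The bonds to break and the bonds to remake can all be read off this drawing: `FC(F)(F)O[C:5]1=[CH:4][C@@H:9]2O[C@H:3]1[CH:7]=[CH:1]2>>FC(F)(F)O[c:5]1[cH:4][cH:9]o[cH:3]1.[CH:1]#[CH:7]`. As drawn, from left to right, this step is a retro-Diels-Alder loss of an alkyne from a 7-oxanorbornadiene to a furan.

C9-C1 and C3-C7 are the two bonds that have to break, and no bond forms between atoms that are not already joined. Four further bonds change their order, all of them inside the carbon framework.

The starting material is a six-membered carbon ring with an oxygen bridge across it. C9 and C3 are the bridgehead carbons, and each carries one hydrogen and the bridging oxygen. Three bridges link these two carbons: that oxygen, the unit C4-C5, and the unit C7-C1. Both carbon units are drawn as double bonds. C9 is joined to C4 and C1, while C3 is joined to C5 and C7.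

The only substituent stands on C5, a trifluoromethoxy group attached through its oxygen. C4, C7 and C1 each carry one hydrogen, which leaves the C7-C1 bridge bare of any group.

C9-C1 breaks and C3-C7 breaks, which cuts the bare bridge free from both bridgeheads. C7-C1 rises to a triple bond. On the substituted side, C4-C5 drops to a single bond. C9-C4 rises to a double bond, and C5-C3 rises to a double bond. The bridging oxygen keeps both of its bonds to carbon throughout the step.

One molecule gives two. The new ring system is a furan, a five-membered ring closed through the old bridging oxygen, with the trifluoromethoxy group on C5. The second product is acetylene, made up of C7 and C1 with their hydrogens.

In this class one molecule passes through the saddle point; level, geometries and harmonic frequencies: B3LYP-D3(BJ)/def2-SVP; an ideal gas, 298.15 K, 1 atm; barriers count from the reactant at its lowest located minimum.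

The Gibbs free energy of activation is the electronic barrier plus the changes in zero-point energy and thermal enthalpy, plus the entropy term, which is minus the temperature times the change in entropy.

37.7 kcal/mol in electronic energy, 33.9 kcal/mol in free energy: a correction of -3.8 kcal/mol.

The entropy term alone comes to -1.2 kcal/mol: a single molecule keeps its translation and nearly all its rotation on the way to the saddle point.

196 reactions of the class are counted: their median correction is -3.8 kcal/mol, and four of five run from -4.4 kcal/mol to -3.0 kcal/mol; here it lies inside that range.

What to try on a further reaction of the class: take off 3.8 kcal/mol, allow a margin of 0.8 kcal/mol; at least four cases in five stayed inside that.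

Here: 33.9 kcal/mol with the median correction, 33.9 kcal/mol by the calculation: 0.0 kcal/mol apart, inside the margin.

How often such an estimate holds was counted on some computed cases of the class; for further cases it may hold less often.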